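Which bonds have to be made and broken in `Fc1ccc([C:5]#[N+:4][CH2-:1])cc1.c1coc(C[C:6]#[CH:9])n1>>Fc1ccc([C:5]2=[N:4][CH2:1][C:6](Cc3ncco3)=[CH:9]2)cc1`?

Two bonds have to be made, C5-C9 and C1-C6. As drawn, from left to right, this step is a 1,3-dipolar cycloaddition of a nitrile ylide to an alkyne.

The nitrile ylide `[CH2-:1][N+:4]#[C:5]c1ccc(F)cc1` has three reacting atoms in a row: C5, N4 and C1. C5 carries a benzene ring with a fluorine atom para to it, and C5 is triply bonded to N4, which bears a formal positive charge. C1 is a methylene end with a formal negative charge, singly bonded to N4. The alkyne `[CH:9]#[C:6]Cc1ncco1` has a terminal carbon, C9, with one hydrogen, and C9 is triply bonded to C6. C6 carries a methylene group, and that group is joined to the oxazole ring at the carbon between the ring's oxygen and nitrogen.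

The new bonds link the two ends of the ylide to the two alkyne carbons: C5, the end with the benzene ring, bonds to C9, the carbon with the hydrogen, and C1 bonds to C6, the carbon with the methylene group. None of the drawn bonds breaks. C9-C6 is a triple bond in the alkyne and a double bond in the product `Fc1ccc([C:5]2=[N:4][CH2:1][C:6](Cc3ncco3)=[CH:9]2)cc1`. The carbon-nitrogen triple bond at C5 is drawn there as a double bond, and the product carries no formal charges. Its new ring is five-membered, with four carbons and one nitrogen.

No structure was relaxed in a solvent model: each such model acts on the gas-phase geometries as they are; barriers are told in electronic energy, at B3LYP-D3(BJ)/def2-SVP; barriers are heights above the separated molecules. In the gas phase this step's barrier is 4.5 kcal/mol; in a conductor-like polarizable continuum model of toluene it is 5.7 kcal/mol; that makes a shift of +1.2 kcal/mol. With 305 steps of this class counted, eight of ten shifts lie from +0.6 kcal/mol to +1.4 kcal/mol, around a median of +1.0 kcal/mol; this step belongs to those counted and lies within that span. Turning to a further step of this class, add 1.0 kcal/mol to the value in the gas phase, and the result estimates that step's barrier in the conductor-like model of toluene; the margin on that is 0.4 kcal/mol, the span's greatest distance from the median; the margin takes up the spread of the shift: how near a continuum model comes to a real solvent is another matter. This step's barrier by the rule is 4.5 kcal/mol plus 1.0 kcal/mol, which is 5.5 kcal/mol; the calculation in the conductor-like model of toluene gives 5.7 kcal/mol, and that leaves 0.2 kcal/mol, inside the margin; with nothing added the gap would be 1.2 kcal/mol.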